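Read as drawn, the reaction `C[C:9](=[O:1])[C:4](C1OCCO1)=[C:10]=[O:5].C[C:3]#[C:2]C>>C[c:9]1[o:1][c:3](C)[c:2](C)[c:10](=[O:5])[c:4]1C1OCCO1` has a methyl group on C9 and a methyl group on each of C3 and C2. The step drawn here, read from left to right, is a [4+2] cycloaddition of an alpha-oxoketene with an alkyne to a 4H-pyran-4-one.

The ketene `C[C:9](=[O:1])[C:4](=[C:10]=[O:5])C1OCCO1` is an open chain of reacting atoms with one ring hanging from it. C9 is a ketone carbon: it carries a methyl group, a double bond to O1 and a single bond to C4. C4 carries a double bond to C10, and its third substituent is a five-membered ring of three carbon atoms and two oxygen atoms, attached through the ring carbon that stands between the two oxygens. No atom of that cyclic acetal is labelled, and it passes into the product unchanged. C10 is the ketene carbon, with a double bond to C4 and a double bond to O5 and no other substituent. The alkyne `C[C:3]#[C:2]C` is symmetric as drawn: C3 and C2 are joined by a triple bond, and each bears a methyl group and nothing else.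

Two bonds form in this step: the new bond O1-C3 and the new bond C10-C2. O1-C9 drops to a single bond, C4-C10 drops to a single bond, C9-C4 rises to a double bond, and C3-C2 drops from a triple bond to a double bond. No atom leaves. O1, C3, C2, C10, C4 and C9 now make up one six-membered ring, in which C10 still bears O5 as a carbonyl oxygen and C4 still bears the cyclic acetal.

Both barriers are electronic energies in the gas phase, counted from the separated molecules, on geometries from B3LYP-D3(BJ)/def2-SVP. At M06-2X/def2-TZVP this step's barrier is 24.9 kcal/mol, at ωB97M-V/def2-TZVP 23.9 kcal/mol: a move by -1.0 kcal/mol. Of its class 47 steps are computed alike: for them that move has a median of -0.8 kcal/mol, and eight of ten lie between -1.6 kcal/mol and -0.2 kcal/mol: this step lies inside that span. A next step of this class computed alike: its barrier at M06-2X/def2-TZVP plus the class's median, give or take 0.8 kcal/mol, is what to expect at ωB97M-V/def2-TZVP: it held in eight of ten or more of these steps. This step's own sum, 24.1 kcal/mol, misses its barrier at ωB97M-V/def2-TZVP by 0.2 kcal/mol: within the allowance.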